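`C/[CH:7]=[C:6](\C)[C:8](=O)[CH:1](C)O>>C[CH:7]([C:6](C)=[C:8]=O)[CH:1](C)O` is the first reaction, and its four named atoms are all carbons. C1 is a saturated carbon that carries a hydroxyl group, a methyl group and one hydrogen. C8 is the carbon of a ketone, doubly bonded to its oxygen and singly bonded to C1 and to C6. C6 and C7 are the two carbons of an alkene: C6 carries a methyl group and is joined to the ketone carbon, and C7 carries a methyl group and one hydrogen.

`[H]/[N:3]=[CH:2]/OC(N)=O>>NC(=O)O[C-:2]=[NH2+:3]` is the second reaction, and its three named atoms are a carbon, a nitrogen and a hydrogen. C2 is an imine carbon: it is doubly bonded to N3, singly bonded to an oxygen, and it carries H2. N3 is the imine nitrogen and has one unnamed hydrogen of its own. The oxygen on C2 leads on to a carbamate carbon, which has its own carbonyl oxygen and an amino group.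

The molecule of the first reaction has seven carbons and two oxygens in an open chain, with no ring anywhere. Read along the chain, it is an alkene joined to a ketone, and the ketone is joined on its other side to a secondary alcohol carbon. Three methyl groups hang on the chain, one each on C7, C6 and C1. These methyl groups and the hydroxyl group come through the reaction untouched.

The change in the first reaction is a shift of C1 along a chain of three carbons. The chain runs C8, C6, C7: C1 starts on C8 at one end of it and finishes on C7 at the other end. C1-C8 breaks. C1-C7 forms. The two bonds inside the chain trade their orders: C6-C7 drops to a single bond, and C8-C6 rises to a double bond.

What stands to the right of the arrow is a ketene. C8 now has two double bonds, one to its oxygen and one to C6, and carries no other substituent. C7 now has four single bonds: to its methyl group, its hydrogen, C6 and C1. The ketone and the alkene of the reactant are both gone, and the alcohol carbon now hangs from C7. Every hydrogen stays on its own atom, and the reactant and the product each have twelve bonds to hydrogen.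

The molecule of the second reaction has two carbons, two nitrogens and two oxygens, again in an open chain with no ring. Read from the imine end, the chain runs nitrogen, carbon, oxygen, carbonyl carbon, amino nitrogen. The drawing gives it four bonds to hydrogen: three on nitrogen and one on carbon.

The change in the second reaction is the shift of one hydrogen between two bonded atoms. C2-H2 breaks. N3-H2 forms. The link between C2 and N3 is drawn double on both sides of the arrow, and the drawing shows no other bond altered. C2 finishes with no hydrogen and a formal negative charge, and N3 finishes with two hydrogens and a formal positive charge. Those two charges are what is new at the end, for the reactant is drawn with none. All four bonds to hydrogen in the product sit on nitrogen, and the carbamate group stands as it stood.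

The two drawings have some things in common. Each reaction starts from one neutral molecule and ends as one neutral molecule, and both sides of both arrows are open chains. In each, one bond forms and one breaks, and one atom travels within its own molecule.

They part on much else. In the first reaction the travelling atom is a carbon with its three substituents, and it crosses a chain of three atoms. In the second reaction it is a hydrogen, and it crosses between two neighbours. The first reaction also shifts a double bond, whereas the second keeps its double bond in place. The first has carbons and oxygens alone and stays free of formal charges; the second has nitrogens in its chain and ends with a pair of formal charges on adjacent atoms.

As a pair, in the second reaction a hydrogen is among the atoms whose bonds form or break, in the first reaction none is; both start from one molecule and end as one; the two are paired because their electronic barriers lie within 5.0 kcal/mol, their heavy atoms within three, they share no molecule and are not of one class.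

Back at the arrows, the alkenyl ketone becomes the ketene in the first reaction, and the imine becomes the pair of charged atoms in the second. The level is ωB97M-V/def2-TZVP on geometries from B3LYP-D3(BJ)/def2-SVP in the gas phase throughout; each barrier is counted from the minimum at the reactant end of the path. A frequency calculation at B3LYP-D3(BJ)/def2-SVP gives the zero-point and thermal terms; the temperature is 298.15 K.

For the first reaction, in kcal/mol: 89.7 in electronic energy, 87.0 with zero-point energy, 87.1 as an enthalpy, 87.1 as a free energy (harmonic, 1 atm), 86.9 as a free energy (low modes after Grimme, 1 M).

The second reaction's barrier in kcal/mol: electronic energy 84.7; with zero-point energy 80.9; enthalpy 81.0; free energy (harmonic, 1 atm) 80.6; free energy (low modes after Grimme, 1 M) 80.8.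

From 1 atm to 1 M neither free-energy barrier moves: in each reaction one species becomes one saddle point. Apart from the standard state, the last step moves the first reaction's barrier by about -0.1 and the second's by about +0.2 kcal/mol: the low modes' treatment after Grimme.

The first reaction's barrier is the higher in both: by 5.0 kcal/mol in electronic energy and by 6.1 kcal/mol in free energy (low modes after Grimme, 1 M), a gap wider by 1.1 kcal/mol. Step by step, the first reaction's barrier less the second's changes by +1.1 with zero-point energy, by 0.0 on the way to enthalpy, by +0.4 on the way to free energy and by -0.4 kcal/mol in the last step: together +1.1 kcal/mol, from +5.0 kcal/mol in electronic energy to +6.1 kcal/mol in free energy (low modes after Grimme, 1 M); a plus raises the first reaction's barrier against the second's. No other step moves the gap as far as zero-point energy does; in 74 of every 100 pairs of this kind (a hydrogen at the changing bonds in one reaction alone; both from one molecule to one) drawn as this one is, computed alike, in which one step leads at all, the same step leads. Adding zero-point energy moves the second reaction's barrier by -3.8 and the first reaction's by -2.7 kcal/mol: the second reaction's step is the lower by 1.1 kcal/mol.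

C2-H2, the bond that breaks in the second reaction, sits on the imine carbon, between the double bond to N3 and the single bond to the carbamate oxygen. The first reaction has twelve modes above 2,500 cm-1 in the reactant and twelve at the saddle point; the second has four and three; in both the first count equals the number of bonds to hydrogen atoms; the second reaction has one such mode fewer at its saddle point and one bond to hydrogen that breaks, C2-H2; the first reaction has none fewer and none that breaks. With the stretches of bonds to hydrogen on one side and everything else on the other, of the two zero-point steps the modes above 2,500 cm-1 give -0.2 in the first reaction and -4.5 kcal/mol in the second, 4.3 kcal/mol apart, the lower in the second reaction; all other modes together give -2.5 in the first and +0.7 kcal/mol in the second.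

For our pair, with a hydrogen passing from carbon to nitrogen in the second reaction and a carbon passing between two carbons in the first, the zero-point step is the lower where a hydrogen is among the atoms whose bonds form or break, as in 79 of 100 pairs of this kind; here every pair of the kind is counted, whichever step leads, and only the two zero-point steps are compared. Stretches of bonds to hydrogen make up the modes above 2,500 cm-1; the second reaction's saddle point has one such stretch fewer than the reactant, that of the bond to hydrogen that breaks, and that stretch's zero-point energy comes off the barrier; all other modes together take back 3.2 kcal/mol of the 4.3 kcal/mol that the modes above 2,500 cm-1 put between the two zero-point steps.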